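Exam question: trace the step `[CH2:5]=[O+:1][O-:4].Fc1c(F)c(F)c(CCCC[OH:2])c(F)c1F>>Fc1c(F)c(F)c(CCCC[O:2][CH2:5][O:1][OH:4])c(F)c1F` along its path, from the reactant end to the product end.

Answer. Two bonds have to form, C5-O2 and O4-H2, and one has to break, O2-H2. C5-O1 drops to a single bond. The carbonyl oxide `[CH2:5]=[O+:1][O-:4]` is a three-atom chain: C5 is a methylene end, doubly bonded to O1, which carries the formal positive charge, and O1 is singly bonded to O4, which carries the formal negative charge. The alcohol `[OH:2]CCCCc1c(F)c(F)c(F)c(F)c1F` has O2, with H2 on it, at one end of a chain of four methylene groups; the other end of the chain stands on a benzene ring with five fluorine atoms. In the product `[OH:4][O:1][CH2:5][O:2]CCCCc1c(F)c(F)c(F)c(F)c1F`, O2 is bonded to C5, C5 to O1, O1 to O4, and the former H2 sits on O4, so H2 has moved from one oxygen to another. As drawn, from left to right, this step is an addition of the O-H bond of a single water or alcohol molecule across a carbonyl oxide, computed in the gas phase.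

Three matters are open: how high the barrier is, where the transition state lies, and whether the bonds change together or one after the other. What follows is electronic energy at B3LYP-D3(BJ)/def2-SVP in the gas phase, with each barrier counted from the complex of the two partners, wherever nothing else is named. By bond order is meant the Wiberg bond order in the IAO basis, by charge the IAO charge.

The atoms to read along the path are C5, O2, O4 and H2. In the calculation, 2% into the stretch of the path in which the bonds change, the electronic energy at B3LYP-D3(BJ)/def2-SVP in the gas phase stands at 7.2 kcal/mol above the complex of the two partners; C5-O2 is 2.31 Å long (bond order 0.15), O4-H2 is 1.77 Å long (0.12), O2-H2 is 0.99 Å long (0.76).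

How high is the barrier on the way to the transition state? The calculation gives a barrier that comes to 8.1 kcal/mol above the complex of the two partners, in electronic energy at B3LYP-D3(BJ)/def2-SVP in the gas phase. Beside it stands a barrier that comes to 6.1 kcal/mol above the complex of the two partners, in electronic energy at ωB97M-V/def2-TZVP//B3LYP-D3(BJ)/def2-SVP in the gas phase.

Where on the path does the transition state lie? 28% of the stretch of the path in which the bonds change lies before the transition state. How far have the bond changes come at that point? Judged by how far the bond changes have come at the transition state, 18% on average (under 40% early, over 60% late), the transition state is early; the per cent of the stretch says where it lies on the way, which is another measure. Which has come further there, C5-O2 or O4-H2? At the transition state, C5-O2 is further along than O4-H2. And C5-O2 against O2-H2? At the transition state, C5-O2 is further along than O2-H2. Do O4-H2 and O2-H2 change together or one after the other? Along the path O4-H2 and O2-H2 change together. For the step as a whole, along the path the bonds change in one stage.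

Next, on the product side of the transition state, C5 and O2 are the atoms to read, then O4 and H2. 95% into the stretch of the path in which the bonds change, the electronic energy at B3LYP-D3(BJ)/def2-SVP in the gas phase stands at 28.8 kcal/mol below the complex of the two partners; C5-O2 is 1.44 Å long (bond order 0.94), O4-H2 is 0.98 Å long (0.79), O2-H2 is 1.80 Å long (0.08).

The point at 95% of that stretch is not the path's end: its energy stands 4.8 kcal/mol above the minimum at the product end of the path. For the whole step the calculation finds a reaction energy of -33.6 kcal/mol between the minima at the two ends of the path, in electronic energy at B3LYP-D3(BJ)/def2-SVP in the gas phase.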